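`C/[N+:2]([CH2-:4])=[CH:1]/[C:6](C)=O.C[CH:5]=[CH2:7]>>C[N:2]1[CH2:4][CH2:7][C@@H:5](C)[C@H:1]1[C:6](C)=O`

`C/[N+:2]([CH2-:4])=[CH:1]/[C:6](C)=O.FC(F)(F)[CH:5]=[CH2:7]>>C[N:2]1[CH2:4][CH2:7][C@@H:5](C(F)(F)F)[C@H:1]1[C:6](C)=O`

Read from left to right, both reactions drawn here are of one class: each is a 1,3-dipolar cycloaddition of an azomethine ylide to an alkene.

Same ylide in both, so start there. N2 is the middle atom, drawn with the positive charge, and it carries a methyl group. C4 is a methylene end, drawn with the negative charge. C1 is a CH carbon, double-bonded to N2, and it carries an acetyl group whose carbonyl carbon is C6. The bond changes are shared by the two reactions as well. C1-C5 forms and C4-C7 forms, joining the ends of the ylide to the two alkene carbons. C5-C7 and C1-N2 each drop to a single bond, and no bond breaks as drawn. C7 is the terminal methylene of the alkene in each case, and C5 is its other carbon. That carbon is where the two differ: the methyl member has a methyl group on C5, with propene as its alkene, and the trifluoromethyl member has a trifluoromethyl group there. The changed group sits directly on an atom that gains a bond, and it forms no new bond itself. Each product is a pyrrolidine, a saturated five-membered ring with one nitrogen. In it, N2 keeps its methyl group, C1 keeps the acetyl group, and C5 holds the varied group, next to C1 on the ring.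

Which barrier is the lower is said only for gaps over 1.0 kcal/mol; every barrier below is an electronic energy in the gas phase; the two barriers have the same kind of zero: the separated molecules; one set of geometries, from B3LYP-D3(BJ)/def2-SVP, serves both levels.

The barriers at M06-2X/def2-TZVP are 5.6 kcal/mol for the methyl member and 3.6 kcal/mol for the trifluoromethyl member; between the two lies a gap of 2.0 kcal/mol, the trifluoromethyl member being the lower.

For the methyl member the barrier at ωB97M-V/def2-TZVP is 6.0 kcal/mol, for the trifluoromethyl member it is 3.7 kcal/mol, a gap of 2.3 kcal/mol with the trifluoromethyl member as the lower.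

From M06-2X/def2-TZVP to ωB97M-V/def2-TZVP the methyl member's barrier moves by +0.4 kcal/mol and the trifluoromethyl member's by +0.1 kcal/mol; taken as the trifluoromethyl member's barrier less the methyl member's, the gap is -2.0 kcal/mol at M06-2X/def2-TZVP and -2.3 kcal/mol at ωB97M-V/def2-TZVP, a move of 0.3 kcal/mol.

For the 128 pairs counted in this class, which 141 reactions make up, the median size of a barrier's move is 0.2 kcal/mol, that of a gap's move 0.2 kcal/mol; 0.4 kcal/mol or less is the move of eight gaps in ten; counted over the 89 pairs whose gap is called at M06-2X/def2-TZVP: the same order at ωB97M-V/def2-TZVP in 85, the other order in none, too close to call in 4; this pair is one of those counted.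

With a further pair of the class in view, take the gap at M06-2X/def2-TZVP as the estimate of the gap at ωB97M-V/def2-TZVP, usually to within 0.4 kcal/mol; the barriers themselves move no further in this class: 0.2 kcal/mol in the median against 0.2 kcal/mol; these numbers leave aside how near either level comes to the truth.

Here the gap moves by 0.3 kcal/mol, which is within the allowance of 0.4 kcal/mol; the order of the two holds, with the trifluoromethyl member the lower at M06-2X/def2-TZVP as at ωB97M-V/def2-TZVP.

How often such an estimate holds was counted on some computed cases of the class; for further cases it may hold less often.

Each member's transition state is the exo one; the endo paths are not compared here.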